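Question: for the step `[H]/N=[C:4]1/[CH2:7][CH:6]1OO>>[H]/N=[CH:4]\[C:6](OO)=[CH2:7]`, how high is the barrier, how long are the two bonds to the hydrogen H6 at the transition state, and where does that transition state stand between the two sides?

The forecaster thought at once of a three-membered ring that opens while a hydrogen shifts to the neighbouring carbon. The drawn structures show what has to change. In the reactant `[H]/N=[C:4]1/[CH2:7][CH:6]1OO` the atoms C4, C6 and C7 make up the ring; C4 bears the exocyclic imine, C6 bears the hydroperoxy group and H6, and C7 is a methylene carbon. In the product `[H]/N=[CH:4]\[C:6](=[CH2:7])OO` there is no ring. C4-C7 breaks, C6-H6 breaks, C4-H6 forms, and C6-C7 rises to a double bond. The reacting atoms C4, H6, C6 and C7 form a ring of four atoms at the transition state.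

On the barrier, the forecaster reasoned that the imine carbon should be well suited to receive the migrating hydrogen. It reasoned also that the hydroperoxy group should ease the departure of the hydrogen from its carbon. The forecaster argued that a hydrogen bridging two carbons while a ring bond breaks would nevertheless be costly, since the ring bond would have to give way largely before the hydrogen could bridge well. The barrier was therefore expected to be high, though the forecaster thought that the two groups would bring it down against a plain hydrocarbon case.

On the geometry, the forecaster expected the opening of the ring and the newly conjugated product to release much energy. From this it inferred that the hydrogen should stand nearer to the carbon it leaves than to the carbon it joins. The forecaster pictured the ring bond as much extended at the same point. Weighing the two motions, the forecaster concluded that the transition state would be central.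

Now the calculation, geometry before energy. The saddle point shows C4-H6 at 1.43 Å and C6-H6 at 1.30 Å and C4-C7 at 2.50 Å at the transition state. For what follows on bonding, the charges are IAO charges and the bond orders are of Wiberg's kind, in the IAO basis, at B3LYP-D3(BJ)/def2-SVP on the data set's geometries. The calculation gives C4-H6 with a bond order of 0.37 at the transition state, C6-H6 with a bond order of 0.47 and C4-C7 with a bond order of 0.28. The remaining ring bond appears as C6-C7 with a bond order of 1.33. On the ring bond and the hydrogen's old bond: at the transition state, C4-C7 is further along than C6-H6. On the ring bond and the hydrogen's new bond: at the transition state, C4-C7 is further along than C4-H6. As an overall figure, on average the three forming and breaking bonds stand at 54% of their change in bond order at the transition state.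

For the energies a convention is needed: what follows is electronic energy at B3LYP-D3/TZVP in the gas phase wherever nothing else is named, with each barrier counted from the reactant as the data set optimised it on its own. The energies are the RGD1 data set's own, at B3LYP-D3/TZVP; the set assigned the saddle point to this reaction with a trained classifier and reports no path followed from it at a DFT level; bond orders and charges are ours, at B3LYP-D3(BJ)/def2-SVP on the data set's geometries. The calculation gives a barrier in electronic energy at B3LYP-D3/TZVP in the gas phase (above the reactant as the data set optimised it on its own) that comes to 67.9 kcal/mol. Between the two sides it gives a -26.4 kcal/mol reaction energy in electronic energy at B3LYP-D3/TZVP in the gas phase (between the molecules of the two sides, each as the data set optimised it on its own). For the back reaction it gives a reverse barrier of 94.3 kcal/mol in electronic energy at B3LYP-D3/TZVP in the gas phase (above the product as the data set optimised it on its own).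

The verdicts come item by item. On the barrier: the blind forecast of 38.0 kcal/mol for the barrier in electronic energy at B3LYP-D3/TZVP in the gas phase (above the reactant as the data set optimised it on its own) lies 29.9 kcal/mol under the calculated value. On the new bond to hydrogen: the blind forecast of 1.50 Å for C4-H6 at the transition state is 0.07 Å longer than the calculated value and counts as a hit. On the old bond to hydrogen: the forecast of 1.30 Å for C6-H6 is exactly the calculated value and counts as a hit. On the position of the transition state: the blind forecast that the transition state would be central holds: this is a central transition state.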